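`N#C[C:7]1=[C:5](c2ccccc2F)[C@H:9]2O[C@@H:4]1[CH:6]=[CH:3]2>>N#C[c:7]1[c:5](-c2ccccc2F)[cH:9]o[cH:4]1.[CH:3]#[CH:6]`

`N#C[C:7]1=[C:5]([N+](=O)[O-])[C@H:9]2O[C@@H:4]1[CH:6]=[CH:3]2>>N#C[c:7]1[c:5]([N+](=O)[O-])[cH:9]o[cH:4]1.[CH:3]#[CH:6]`

Each of the two reactions drawn here, read from left to right, is a retro-Diels-Alder loss of an alkyne from a 7-oxanorbornadiene to a furan.

The same bicyclic skeleton runs through both reactions, and the same bonds break in both. Two bridgehead carbons, C9 and C4, are tied to each other three ways: through the ring oxygen, through the double bond C5-C7, and through the two-carbon bridge C3-C6, which carries only hydrogens. C7 has a cyano group in each molecule. The first reaction drawn is the 2-fluorophenyl member and the second is the nitro member. The one change between them is the group on C5. In the 2-fluorophenyl member, C5 holds a benzene ring by one ring carbon, with fluorine on the neighbouring ring carbon. In the nitro member, C5 holds a nitro group by its nitrogen.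

C9-C3 breaks and C4-C6 breaks, and no bond forms between atoms that were apart. C6-C3 rises from the double bond of the reactant to a triple bond. In the furan, written with alternating bonds, C9-C5 and C7-C4 rise to double bonds and C5-C7 drops to a single bond. C5 stands on neither breaking bond. It is bonded directly to C9, so the changed group sits next to a reacting atom.

One product is acetylene, made of C3 and C6 with their hydrogens. The other is the furan, whose ring holds the oxygen, C9, C5, C7 and C4, with hydrogens on C9 and C4. It keeps the cyano group on C7 and the member's own group on C5.

Both kinds of energy are computed on one set of geometries, optimised at B3LYP-D3(BJ)/def2-SVP, with the harmonic frequencies from there; for either member a barrier is the height above the reactant at its lowest located minimum; every barrier below is computed at B3LYP-D3(BJ)/def2-SVP in the gas phase; gaps of 1.0 kcal/mol or less are left uncalled; for the free energies every molecule counts as an ideal gas at 1 atm and 298.15 K.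

In electronic energy the barrier is 39.1 kcal/mol for the 2-fluorophenyl member and 37.1 kcal/mol for the nitro member; between the two lies a gap of 2.0 kcal/mol, the nitro member being the lower.

For the 2-fluorophenyl member the barrier in free energy is 35.2 kcal/mol, for the nitro member it is 33.3 kcal/mol; the gap is 1.9 kcal/mol, and the lower barrier is the nitro member's.

Going from electronic energy to free energy, the barrier of the 2-fluorophenyl member moves by -3.9 kcal/mol, that of the nitro member by -3.8 kcal/mol; the gap between the two, counted as the nitro member's barrier less the 2-fluorophenyl member's, changes from -2.0 kcal/mol to -1.9 kcal/mol, by 0.1 kcal/mol.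

Across 202 counted pairs of 157 reactions in this class, a gap moves by 0.2 kcal/mol in the median where a barrier moves by 3.7 kcal/mol (sizes alone), and by 0.5 kcal/mol or less in eight pairs of ten; 95 of the pairs have a gap that is called in electronic energy: in free energy the order is kept in 82 of these, turned round in none and too close to call in 13; this pair is one of those counted.

If a further pair of this class is in question, take the gap in electronic energy as the estimate of the gap in free energy, usually to within 0.5 kcal/mol; a single barrier is another matter: its median move, 3.7 kcal/mol, is at least twice the gap's, 0.2 kcal/mol; none of these numbers says how accurate the harmonic treatment is.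

This pair's gap moves by 0.1 kcal/mol, within the allowance of 0.5 kcal/mol; the order of the two holds, with the nitro member the lower in electronic energy as in free energy.

How often such an estimate holds was counted on some computed cases of the class; for further cases it may hold less often.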